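Groups first, in `C[N:3]1[C:5](=O)[CH2:9][C@@:7]1(C)c1ccc(Br)cc1>>C[N:3]=[C:5]=O.C[C:7](c1ccc(Br)cc1)=[CH2:9]`: N3 carries a methyl group, C5 a carbonyl oxygen, C9 two hydrogens, and C7 a methyl group and a para-bromophenyl ring. As drawn, from left to right, this step is a [2+2] cycloreversion of a beta-lactam to an alkene and an isocyanate. The starting molecule has one four-membered ring, an amide closed on itself. Within that ring, N3 is joined to C5 and C7, and C9 links C5 to C7. C5 is the amide carbon and N3 the amide nitrogen. C7 is a stereocentre as drawn, with four different groups on it. Two bonds break: C9-C5 and C7-N3, which stand on opposite sides of the ring. N3-C5 rises to a double bond, and C5 now bears two double bonds, one to N3 and one to oxygen: this is the isocyanate. C9-C7 rises to a double bond, and C9 is now a methylene end: this is the alkene, a second separate molecule. The stereocentre at C7 is gone. In this class one molecule passes through the saddle point; its barriers here are measured from the reactant at its lowest located minimum, at B3LYP-D3(BJ)/def2-SVP, gas phase, on that level's own geometries and harmonic frequencies. The energy that vibrations keep at absolute zero, the zero-point energy, differs between starting point and saddle point: that difference is added to the electronic barrier. This step has an electronic barrier of 45.3 kcal/mol; with zero-point energy it stands at 43.1 kcal/mol: a correction of -2.2 kcal/mol. Among 46 steps of this class the correction runs from -3.5 kcal/mol to -2.5 kcal/mol in four cases of five, with -3.3 kcal/mol as its median; the step told here lies over that range. Once 3.3 kcal/mol was taken off, the electronic barrier came within the margin, 0.8 kcal/mol, of the barrier with zero-point energy in at least four of five counted steps; estimate a further step likewise. The rule's answer for this step is 42.0 kcal/mol, the calculated barrier 43.1 kcal/mol; they part by 1.1 kcal/mol: outside the margin.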